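Which atoms of these two molecules end up bonded to each other, and what stands on them?

Start with the groups at the reacting atoms. In `N#CC[N:9]=[N+:5]=[N-:7]`, the nitrogen chain runs N9, N5, N7; N9 carries a methylene group that bears a cyano group, and N7 at the far end carries no substituent. In `COB(OC)[CH:8]=[CH2:3]`, C8 carries one hydrogen and a boron atom with two methoxy groups, and C3 is a methylene end. The right-hand side is a single molecule, `COB(OC)[C@H:8]1[N:9](CC#N)[N:5]=[N:7][CH2:3]1`.

The step drawn here, read from left to right, is a 1,3-dipolar cycloaddition of an azide to an alkene.

On the product side, N9-C8 is a new bond and N7-C3 is a new bond, and the drawing shows no bond cut outright. C8-C3 drops to a single bond, and N9-N5 drops to a single bond. The formal charges drawn in the azide, plus on N5 and minus on N7, are absent from the product. That product contains a five-membered ring of three nitrogens and two carbons. N9 now has three neighbours, one of them the methylene group with its cyano group. C8 is drawn as a stereocentre bearing the boron atom, and C3 is a ring methylene.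

The energies are electronic, in the gas phase; a reaction energy is the difference between the separate, relaxed molecules of the two sides; both levels are run on one set of geometries, from B3LYP-D3(BJ)/def2-SVP. From B3LYP-D3(BJ)/def2-SVP to ωB97M-V/def2-TZVP this step's reaction energy goes from -30.8 kcal/mol to -33.3 kcal/mol: the reaction energy shifts by -2.5 kcal/mol. Over 636 counted steps of this class, the same change of level shifts the reaction energy by -2.8 kcal/mol in the median, by -3.9 kcal/mol to -1.6 kcal/mol in eight of ten; among those counted, this step lies inside that span. On a further step of the class, the class's rule gives its reaction energy at ωB97M-V/def2-TZVP as the one at B3LYP-D3(BJ)/def2-SVP less 2.8 kcal/mol, usually to within 1.2 kcal/mol, as far as that span reaches from the median; the margin is on the shift between the two levels alone, not on how accurate either level is. Applied to this step, the rule turns -30.8 kcal/mol into -33.6 kcal/mol (less 2.8 kcal/mol); the calculation at ωB97M-V/def2-TZVP has -33.3 kcal/mol; 0.3 kcal/mol apart, inside the margin.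

How often such an estimate holds was counted on some computed cases of the class; for further cases it may hold less often.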